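Look first at `COc1ccccc1[C@:8]1(C)[CH2:5][C:9](=O)[O:7]1` as drawn. The molecule holds a four-membered lactone ring. C8 carries a methyl group and an ortho-methoxyphenyl group, and it is bonded to O7 and to the methylene carbon C5. Next to C5 stands the carbonyl carbon C9, which is bonded to O7.

What has to happen? C5-C8 breaks and O7-C9 breaks. C8-O7 rises to a double bond. C5-C9 rises to a double bond. The products are the ketone `COc1ccccc1C(C)=O` and ketene `C=C=O`.

What would you predict from the structures alone? The forecaster reasoned that O7 and the aryl ring would ease a positive charge at C8. It thought that opening the small ring and forming a conjugated ketone would help the barrier. It judged that breaking two single bonds to make ketene would remain costly. The forecaster expected those same gains to offset only part of the cost of ketene, so the reaction should be uphill.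

How high is the climb, then? What follows is electronic energy at ωB97M-V/def2-TZVP on geometries from B3LYP-D3(BJ)/def2-SVP in the gas phase wherever nothing else is named, with each barrier counted from the reactant at its lowest located minimum. For this fragmentation the calculation finds a barrier in electronic energy above the reactant at its lowest located minimum at ωB97M-V/def2-TZVP//B3LYP-D3(BJ)/def2-SVP in the gas phase that comes to 55.6 kcal/mol. The blind forecast of 45.0 kcal/mol for the barrier in electronic energy above the reactant at its lowest located minimum at ωB97M-V/def2-TZVP//B3LYP-D3(BJ)/def2-SVP in the gas phase was 10.6 kcal/mol too low.

And the two sides of the reaction? Here you get a reaction energy of 30.0 kcal/mol in electronic energy between the separate, relaxed molecules of the two sides at ωB97M-V/def2-TZVP//B3LYP-D3(BJ)/def2-SVP in the gas phase. The blind forecast of 25.0 kcal/mol for the reaction energy in electronic energy between the separate, relaxed molecules of the two sides at ωB97M-V/def2-TZVP//B3LYP-D3(BJ)/def2-SVP in the gas phase was 5.0 kcal/mol too low.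

Now take the same saddle point through the kinds of energy. With zero-point energy you reach a barrier in electronic energy with zero-point energy above the reactant at its lowest located minimum at ωB97M-V/def2-TZVP//B3LYP-D3(BJ)/def2-SVP in the gas phase that comes to 52.7 kcal/mol. The enthalpy of activation is the difference in heat content between the saddle point and the reactant, with vibrational and thermal terms included. For this step you have a barrier in enthalpy above the reactant at its lowest located minimum at ωB97M-V/def2-TZVP//B3LYP-D3(BJ)/def2-SVP in the gas phase that comes to 53.1 kcal/mol. In free energy you arrive at a barrier in free energy (harmonic, 1 atm) above the reactant at its lowest located minimum at ωB97M-V/def2-TZVP//B3LYP-D3(BJ)/def2-SVP in the gas phase that comes to 52.0 kcal/mol. Treat the low modes after Grimme and you get a barrier in free energy (low modes after Grimme, 1 atm) above the reactant at its lowest located minimum at ωB97M-V/def2-TZVP//B3LYP-D3(BJ)/def2-SVP in the gas phase that comes to 52.2 kcal/mol. Change the standard state and the two figures become a barrier in free energy (harmonic, 1 M) above the reactant at its lowest located minimum at ωB97M-V/def2-TZVP//B3LYP-D3(BJ)/def2-SVP in the gas phase that comes to 52.0 kcal/mol and a barrier in free energy (low modes after Grimme, 1 M) above the reactant at its lowest located minimum at ωB97M-V/def2-TZVP//B3LYP-D3(BJ)/def2-SVP in the gas phase that comes to 52.2 kcal/mol.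

What do other levels give? With the saddle point and the minima on both sides kept as optimised at B3LYP-D3(BJ)/def2-SVP, the barrier in electronic energy above the reactant at its lowest located minimum in the gas phase comes to 48.7 kcal/mol at B3LYP-D3(BJ)/def2-SVP, 54.7 kcal/mol at M06-2X/6-311+G(d,p), 56.0 kcal/mol at ωB97X-D/def2-TZVP and 55.6 kcal/mol at ωB97M-V/def2-TZVP. Now the shifts. Going from B3LYP-D3(BJ)/def2-SVP to M06-2X/6-311+G(d,p)//B3LYP-D3(BJ)/def2-SVP, in electronic energy in the gas phase, raises the barrier, counted from the reactant at its lowest located minimum, by 6.0 kcal/mol, and going from B3LYP-D3(BJ)/def2-SVP to ωB97X-D/def2-TZVP//B3LYP-D3(BJ)/def2-SVP, in electronic energy in the gas phase, raises the barrier, counted from the reactant at its lowest located minimum, by 7.4 kcal/mol.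

And a continuum solvent? Going from the gas phase to the SMD (solvation model based on density) continuum model of acetonitrile at B3LYP-D3(BJ)/def2-SVP, in electronic energy, moves the barrier, counted from the reactant at its lowest located minimum, by 0.5 kcal/mol, which counts as about the same. Going from the gas phase to a conductor-like polarizable continuum model of toluene at B3LYP-D3(BJ)/def2-SVP, in electronic energy, moves the barrier, counted from the reactant at its lowest located minimum, by 0.4 kcal/mol, which counts as about the same, and going from the gas phase to the SMD (solvation model based on density) continuum model of toluene at B3LYP-D3(BJ)/def2-SVP, in electronic energy, moves the barrier, counted from the reactant at its lowest located minimum, by 0.2 kcal/mol, which counts as about the same.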